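`O=C(N1CCC[C@H]1c1s[c:1]([F:9])[c:3](-[c:8]2[c:6]3[cH:5]cccc3cc[cH:2]2)[n:4]1)[C@@H](NC(=O)[C@@H](NC)C)C1CCOCC1`

The thiazole ring stays on both sides of this step. The naphthalene stays too, and the peptide chain stays with them. A pyrrolidine ring ties that chain to the thiazole, at the carbon between the sulfur and N4, and an oxane ring hangs from the chain. I take the drawing first: `O=C(N1CCC[C@H]1c1s[c:1]([F:9])[c:3](-[c:8]2[c:6]3[cH:5]cccc3cc[cH:2]2)[n:4]1)[C@@H](NC(=O)[C@@H](NC)C)C1CCOCC1`. My moving part is C8-C3, the bond from the naphthalene to the thiazole. I hold the thiazole still and spin the naphthalene in my head. No bond forms or breaks: this is a biaryl-type turn through the plane. Where do my numbers come from? The source of both geometries and energies is OrbMol v2, a neural network potential. I walk round the axis and name its neighbours. Of the four atoms beside the axis, C2 bears a hydrogen, C6 belongs to a fused ring, N4 is bare and C1 bears a fluorine. I bring the rings into a single plane in my head. In the flat form C6 lines up with N4, and C2 with C1. That gives me one route to follow. The passage with C6 facing C1 was not computed.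

The forecaster saw only the drawing and the motion. It judged this crossing the favourable one, with the peri hydrogen H5 pointing at the lone pair of N4 rather than at fluorine, a mild and slightly attractive touch. H2 meeting F9 looked like a modest squeeze, partly friendly in electrostatic terms. The thiazole splayed its outer bonds wider than a naphthalene ring would, which seemed to relieve both contacts, while flattening won back conjugation between the rings. The crossing therefore looked cheap, far cheaper than for a phenyl analogue. The start was still expected to be twisted, the peri hydrogen and the fluorine together barring planarity, yet with no ortho group larger than fluorine the rings had no need to approach perpendicular. The distant peptide chain was taken for a bystander that simply followed along.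

Now I open the calculation. The potential imitates ωB97M-V in def2-TZVPD. How far do the rings turn along the path? In the first minimum the angle between the two ring planes is about 45°, at the saddle point 2°, in the second minimum about 40°. For the twist at the start the guess, 45°, equals what was computed. Next I want the cost of the crossing. The scale is gas-phase electronic energy, from the starting minimum. I read a barrier of 3.1 kcal/mol. The barrier is that of a single starting conformer. The guess for the barrier, 3.5 kcal/mol, came out 0.4 kcal/mol too high. I compare the two ends of the path. The end minus the start comes to 0.3 kcal/mol, and the two count as level. Now I stop the turn at its midpoint and inspect the rim. The dihedral angle C6-C8-C3-C1 measures 180° at the transition state. On the edge where C6 faces N4, the closest contact at the saddle point is H5···N4 at 2.10 Å. I cross to the fluorine side. At the transition state, where C2 meets C1, H2···F9 is down to 2.08 Å. Last, I check the hinge itself. C8-C3 moves from 1.48 Å in the first minimum to 1.49 Å at the transition state and to 1.48 Å in the second minimum. The angle C8-C3-C1 is 125° in the first minimum, 127° in the transition state and 126° in the second minimum.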